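Start with the ring of atoms in which the bonds change. At the saddle point the reacting atoms form a ring of five atoms, and you can trace it on the labelled reactant `N#C[C@H]1[C@@H]([CH:9]=O)[CH2:3]1`: H9 sits on the aldehyde carbon C9, C9 is attached to a carbon of the cyclopropane, that carbon is bonded to C3, and C3 carries H3. What happens inside this ring? C9-H9 breaks, C3-H3 breaks, and H9-H3 forms. The two hydrogen atoms leave as `[H][H]`. What is left of the molecule? It is `N#C[C@@H]1[CH-:3][C@@H]1[C:9]#[O+]`, drawn with a formal negative charge on C3 and a formal positive charge on the oxygen, which is now triply bonded to C9. The cyano group and the three-membered ring are drawn the same on both sides.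

The saddle point and the minima on both sides of it were optimised at B3LYP-D3(BJ)/def2-SVP in the gas phase. Two further levels were then applied as single points to those same structures. So you have two questions. How much does the barrier move when you change the level? And how high is it at each one?

Before any energy, fix the convention: unless something else is named, an energy here is an electronic energy at B3LYP-D3(BJ)/def2-SVP in the gas phase, and a barrier is counted from the minimum at the reactant end of the path.

Take the shifts as the opening item, one level after the other. For the step to the second level, the calculation gives that in electronic energy in the gas phase, the change from B3LYP-D3(BJ)/def2-SVP to M06-2X/def2-TZVP//B3LYP-D3(BJ)/def2-SVP raises the barrier, counted from the minimum at the reactant end of the path, by 7.2 kcal/mol. For the step to the third level, it gives that in electronic energy in the gas phase, the change from B3LYP-D3(BJ)/def2-SVP to ωB97M-V/def2-TZVP//B3LYP-D3(BJ)/def2-SVP raises the barrier, counted from the minimum at the reactant end of the path, by 5.3 kcal/mol.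

Now the barriers themselves, in the same order of levels. The calculation finds that, keeping the structures of the saddle point and of the minima on both sides as B3LYP-D3(BJ)/def2-SVP gave them, the barrier in electronic energy above the minimum at the reactant end of the path in the gas phase is 123.8 kcal/mol at B3LYP-D3(BJ)/def2-SVP, 131.1 kcal/mol at M06-2X/def2-TZVP and 129.1 kcal/mol at ωB97M-V/def2-TZVP.

And what of the energy between the two ends of the path? At the geometry's own level the calculation gives a reaction energy in electronic energy between the minima at the two ends of the path at B3LYP-D3(BJ)/def2-SVP in the gas phase that comes to 93.1 kcal/mol. The second level gives a reaction energy in electronic energy between the minima at the two ends of the path at M06-2X/def2-TZVP//B3LYP-D3(BJ)/def2-SVP in the gas phase that comes to 92.7 kcal/mol. The third level gives a reaction energy in electronic energy between the minima at the two ends of the path at ωB97M-V/def2-TZVP//B3LYP-D3(BJ)/def2-SVP in the gas phase that comes to 93.5 kcal/mol.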